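`C[C@@:9]1(CC#N)[CH2:4][CH:6]=[N:7]1`

Note to self: start from the drawing, numbers come at the end. C9 carries a methyl group and a cyanomethyl group, and it is bonded to both C4 and N7. C4 is a methylene, C6 has one hydrogen, and N7 has no substituent. The reactant is a four-membered ring, with its double bond between C6 and N7. The reaction as drawn: `C[C@@:9]1(CC#N)[CH2:4][CH:6]=[N:7]1>>C/[C:9](CC#N)=[N:7]\[CH:6]=[CH2:4]`. As drawn, from left to right, this step is a four-electron ring opening of a 1-azetine. C4-C9 breaks. C4-C6 rises to a double bond, N7-C9 rises to a double bond, and C6-N7 drops to a single bond.

Open questions: how stretched is C4-C9 at the saddle point, how far have the bonds around it shifted, does anything sit on the path between the two ends, and how high is the climb?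

The optimised saddle point has a single imaginary frequency of 631i cm-1. The path starts from C4-C9 measuring 1.57 Å at the reactant end of the path and reaches C4-C9 measuring 2.17 Å at the transition state. By bond order is meant the Wiberg bond order in the IAO basis, by charge the IAO charge, at B3LYP-D3(BJ)/def2-SVP. C4-C9 has made 48% of its change in bond order at the transition state. The saddle point shows a C4-C9 bond order of 0.53, along with a C4-C6 bond order of 1.36, an N7-C9 bond order of 1.31 and a C6-N7 bond order of 1.58. Where between reactant and product does that saddle point lie? This is a central transition state. And the path as a whole? The path runs in one stage.

What happens to the charge at the two ends of the breaking bond? One end has C4 with a charge of -0.29 e at the reactant end of the path and C4 with a charge of -0.36 e at the transition state. The other end has C9 with a charge of 0.17 e at the reactant end of the path and C9 with a charge of 0.21 e at the transition state.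

Now the height of the climb. The level is ωB97M-V/def2-TZVP//B3LYP-D3(BJ)/def2-SVP in the gas phase, the energies are given in electronic energy and a barrier is counted from the reactant at its lowest located minimum, unless something else is named. The calculation arrives at a barrier of 40.4 kcal/mol in electronic energy above the reactant at its lowest located minimum at ωB97M-V/def2-TZVP//B3LYP-D3(BJ)/def2-SVP in the gas phase. Where does the step end? For the open-chain product, the calculation has a reaction energy that comes to -2.3 kcal/mol in electronic energy between the reactant and the product, each at its lowest located minimum at ωB97M-V/def2-TZVP//B3LYP-D3(BJ)/def2-SVP in the gas phase.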